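`C=[C:2]([O:1][CH:6]=O)[O:7]N`

Two bonds have to break and one has to form: C2-O7 breaks, C6-O1 breaks, and C6-O7 forms. Alongside that, C2-O1 rises to a double bond. The starting material is `C=[C:2]([O:1][CH:6]=O)[O:7]N`. Here C2 is the substituted end of a terminal alkene and carries two oxygen atoms. O1 leads on to the formyl carbon C6, and O7 carries the amino group. The formyl group therefore has to move from O1 across to O7. What remains of the alkene end is `C=C=O`, and the formyl group leaves with the aminooxy fragment as `NOC=O`.

At the saddle point the reacting atoms C2, O1, C6 and O7 form a ring of four atoms.

How high is the climb through such a ring? And how much does the answer move when the same saddle point is looked at with another method? The bookkeeping comes before any energy: the level is B3LYP-D3(BJ)/def2-SVP in the gas phase and the energies are given in electronic energy, unless something else is named; a barrier is counted from the minimum at the reactant end of the path. The saddle point and the minima on both sides were optimised there, and every other method is a single point on those geometries.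

For the climb itself, the calculation gives a 41.8 kcal/mol barrier in electronic energy above the minimum at the reactant end of the path at B3LYP-D3(BJ)/def2-SVP in the gas phase. With the dispersion term left out, the calculation gives a 42.6 kcal/mol barrier in electronic energy above the minimum at the reactant end of the path at B3LYP/def2-SVP//B3LYP-D3(BJ)/def2-SVP in the gas phase. The other functional, with its own basis set, gives a 45.6 kcal/mol barrier in electronic energy above the minimum at the reactant end of the path at M06-2X/def2-TZVP//B3LYP-D3(BJ)/def2-SVP in the gas phase.

Where do the fragments end up against the starting material? The calculation gives a reaction energy of 3.2 kcal/mol in electronic energy between the minima at the two ends of the path at B3LYP-D3(BJ)/def2-SVP in the gas phase. The same functional with the dispersion term left out yields a reaction energy of 2.5 kcal/mol in electronic energy between the minima at the two ends of the path at B3LYP/def2-SVP//B3LYP-D3(BJ)/def2-SVP in the gas phase. The other functional yields a reaction energy of 3.9 kcal/mol in electronic energy between the minima at the two ends of the path at M06-2X/def2-TZVP//B3LYP-D3(BJ)/def2-SVP in the gas phase.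

Now the shifts in the barrier against the method of the geometries. As for the dispersion term, at B3LYP-D3(BJ)/def2-SVP, in electronic energy, the D3(BJ) dispersion term moves the barrier, counted from the minimum at the reactant end of the path, by 0.8 kcal/mol, which counts as about the same. As for the change of functional and basis set, going from B3LYP-D3(BJ)/def2-SVP to M06-2X/def2-TZVP//B3LYP-D3(BJ)/def2-SVP, in electronic energy in the gas phase, raises the barrier, counted from the minimum at the reactant end of the path, by 3.8 kcal/mol.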